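Which bonds does the step `O=C1CC[N+:4](=[CH2:5])[N-:3]1.C=CC[CH:7]=[CH2:8]>>C=CC[C@H:7]1[CH2:5][N:4]2CCC(=O)[N:3]2[CH2:8]1` make and break, what sits at its reacting atoms, and where does this step stand in its class?

As drawn, from left to right, this step is a 1,3-dipolar cycloaddition of an azomethine imine to an alkene.

The bonds to be made are C5-C7 and N3-C8, and neither exists on the reactant side. No atom leaves its partner: C5-N4 drops to a single bond and C7-C8 drops to a single bond.

One reactant is a neutral five-membered ring built from two adjacent nitrogen atoms, a carbonyl carbon and two methylene groups. In it, N4 bears the formal positive charge and the methylene carbon C5, which stands outside the ring, while N3 bears the formal negative charge and is bonded to the carbonyl carbon. The other reactant is a five-carbon chain with a double bond at each end. Of its reacting pair, C7 bears one hydrogen and the allyl group, and C8 is a methylene end.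

The product is a bicycle of two five-membered rings that share both nitrogen atoms, each of them now neutral. C7 is a stereocentre, drawn with one configuration.

Both levels are run on one set of geometries, from B3LYP-D3(BJ)/def2-SVP; reaction energies are differences between the separate, relaxed molecules of the two sides; electronic energies in the gas phase are used throughout.

This step's reaction energy is -43.6 kcal/mol at B3LYP-D3(BJ)/def2-SVP and -35.0 kcal/mol at B3LYP-D3(BJ)/def2-TZVP; that is a shift of +8.6 kcal/mol.

In this class, with 238 steps counted, the median shift is +8.8 kcal/mol and eight of ten fall between +8.0 kcal/mol and +10.1 kcal/mol; this step is among those counted and lies inside that span.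

Given a further step of the class, its reaction energy at B3LYP-D3(BJ)/def2-SVP plus 8.8 kcal/mol stands for the one at B3LYP-D3(BJ)/def2-TZVP, allowing 1.3 kcal/mol (how far the span above reaches from its median); what the margin covers is the shift's spread among the counted steps, not the error of either level.

For this step the rule yields -43.6 kcal/mol plus 8.8 kcal/mol, that is -34.8 kcal/mol; at B3LYP-D3(BJ)/def2-TZVP the calculation gives -35.0 kcal/mol; the difference, 0.2 kcal/mol, is inside the margin.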